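`CC[C:8](=[CH2:6])[CH:2]=[O:7].C1C[CH:9]=[CH:4]O1`

Let us start with what the drawing gives us. One partner is the ring `[CH:9]1=[CH:4]OCC1`, whose double bond joins C9 to C4, and C4 carries the ring oxygen. The other partner is a conjugated aldehyde with four atoms in a row: O7, C2, C8 and C6. We have two of these aldehydes, `[CH2:6]=[C:8]([CH:2]=[O:7])CC` and `[CH2:6]=[C:8](Br)[CH:2]=[O:7]`, and they differ in one group on C8: ethyl in one, bromo in the other. New bonds form at the two ends of the row, C6-C4 and O7-C9, and a ring of six atoms closes. C8 itself forms no new bond. It sits next to C6, one of the atoms that does, and C2 stands between it and O7. C8-C2 rises to a double bond. C6-C8 drops to a single bond, C2-O7 drops to a single bond and C4-C9 drops to a single bond.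

What should that one group do? The forecaster reasoned that the filled orbital of the ring would feed the empty orbital of the aldehyde. The forecaster expected bromine to withdraw electron density through its bonds and to bring that empty orbital down. It expected the ethyl group to push density in and to lift the orbital. The forecaster concluded that the bromo member would have the lower barrier. It also guessed a size for the gap.

Energies are given in electronic energy at ωB97M-V/def2-TZVP//B3LYP-D3(BJ)/def2-SVP in the gas phase, unless something else is named, and a barrier is counted from the separated molecules. On the direction of the effect, the blind forecast that the bromo member would have the lower barrier holds: the barrier in electronic energy above the separated molecules at ωB97M-V/def2-TZVP//B3LYP-D3(BJ)/def2-SVP in the gas phase for the ethyl member, 28.4 kcal/mol, is higher than that for the bromo member, 24.0 kcal/mol. The blind forecast of 3.0 kcal/mol for the gap by which the bromo member would lie below the other, both barriers taken in electronic energy above the separated molecules at ωB97M-V/def2-TZVP//B3LYP-D3(BJ)/def2-SVP in the gas phase, came out 1.4 kcal/mol too small, which counts as a hit. Going from ethyl to bromo on C8, the barrier in electronic energy above the separated molecules at ωB97M-V/def2-TZVP//B3LYP-D3(BJ)/def2-SVP in the gas phase of the bromo member lies 4.4 kcal/mol below that of the ethyl member.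

Now we turn to the two transition states, each of them exo. Bond orders are Wiberg bond orders in the IAO basis and charges are IAO charges, at B3LYP-D3(BJ)/def2-SVP. The transition state is early in both members. The group stands on C8, and C6 is its neighbour. The next bond to ask about is C6-C4. For that bond the calculation has a C6-C4 distance of 2.06 Å at the transition state of the ethyl member beside a C6-C4 distance of 2.03 Å at the transition state of the bromo member. Then we cross to the oxygen end of the row, where O7 meets C9. O7-C9 at the transition state of the ethyl member, 2.13 Å, is shorter than that bond at the transition state of the bromo member, 2.18 Å. At the transition state of the bromo member, O7-C9 is less advanced than C6-C4. Turning to the atoms at the ends of the new bonds, the two members are about the same in the charge on C6, the charge on O7, the charge on C4 and the charge on C9, all at the transition state.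

Where does the step end? The reaction energy in electronic energy between the separate, relaxed molecules of the two sides at ωB97M-V/def2-TZVP//B3LYP-D3(BJ)/def2-SVP in the gas phase for the bromo member, -31.8 kcal/mol, is lower than that for the ethyl member, -28.5 kcal/mol. And the barriers with the method that built the geometries? The barrier in electronic energy above the separated molecules at B3LYP-D3(BJ)/def2-SVP in the gas phase for the ethyl member, 20.9 kcal/mol, is higher than that for the bromo member, 16.5 kcal/mol.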